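`CO[C:6]1=[CH:8][C@H:1]2[O:11][C:2](=O)[C@@H:3]1[C:9](Br)=[C:10]2C>>CO[c:6]1[cH:8][cH:1][c:10](C)[c:9](Br)[cH:3]1.O=[C:2]=[O:11]`

`CO[C:6]1=[CH:8][C@H:1]2[O:11][C:2](=O)[C@@H:3]1[C:9](SC)=[C:10]2C>>CO[c:6]1[cH:8][cH:1][c:10](C)[c:9](SC)[cH:3]1.O=[C:2]=[O:11]`

The pair shown is made of two reactions of a single class: each time, from left to right as drawn, a retro-Diels-Alder loss of carbon dioxide from the bicyclic adduct of a 2-pyrone and an alkyne.

One group tells the two structures apart: C9 carries a bromine atom in the bromo member and a methylthio group in the methylthio member. On the left of each reaction stands one molecule: a six-membered carbon ring C1, C8, C6, C3, C9, C10 with two double bonds, C6-C8 and C9-C10, and a lactone bridge running from C1 through O11 and the carbonyl carbon C2 to C3. On the right stand two molecules: a substituted benzene ring made of those six carbons, and carbon dioxide made of C2, O11 and the carbonyl oxygen. In both members the same two bonds are gone, C3-C2 and C1-O11. No new pair of atoms is joined on the right. O11-C2 rises to a double bond. C3-C6, C3-C9, C8-C1 and C1-C10, single on the left, gain double-bond character in the benzene ring, where C6-C8 and C9-C10 are ring bonds too. On the left the changed group sits on C9, which is bonded to C3, so it stands next to an atom that loses a bond, with C10 between it and C1. On the right it sits on the same carbon of the benzene ring, next to C3 and C10.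

Both reaction energies are defined alike: the difference between the separate, relaxed molecules of the two sides, with the left-hand side subtracted; neither the level nor the medium changes: each number is a reaction energy at B3LYP-D3(BJ)/def2-SVP in the gas phase; which member has the lower, that is the more negative, reaction energy is said only for differences above 1.0 kcal/mol; the structures of reactants and products were optimised once, at B3LYP-D3(BJ)/def2-SVP, and their harmonic frequencies come from that level too; a molecule's zero-point-corrected energy takes in, beside the electronic energy, the energy that its harmonic vibrations keep at absolute zero.

For the reaction energy in electronic energy the calculation returns -43.7 kcal/mol for the bromo member and -42.0 kcal/mol for the methylthio member, so that the bromo member lies 1.7 kcal/mol lower.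

Taken in the zero-point-corrected energy, the reaction energy is -46.1 kcal/mol in the bromo member's case and -44.2 kcal/mol in the methylthio member's; the difference comes to 1.9 kcal/mol, and the lower value belongs to the bromo member.

The difference, the methylthio member's reaction energy less the bromo member's, is what a formal exchange would cost or give: the methylthio member's reaction forwards together with the bromo member's backwards.

The step from electronic energy to the zero-point-corrected energy changes the reaction energy of the bromo member by -2.4 kcal/mol and that of the methylthio member by -2.2 kcal/mol; that takes the difference from +1.7 kcal/mol to +1.9 kcal/mol: a change of 0.2 kcal/mol.

From 247 reactions of this class 329 pairs were formed and counted: a pair's difference changes by a median of 0.1 kcal/mol, against 1.8 kcal/mol for a reaction energy alone, both as sizes; in eight pairs out of ten the change is 0.2 kcal/mol or less; for the 250 pairs that can be ranked in electronic energy, the ranking in the zero-point-corrected energy is the same in 243, reversed in none and too close to call in 7; the pairs counted for the class include this pair.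

For a pair of the class that was not counted, take the difference in the zero-point-corrected energy to be its value in electronic energy: within 0.2 kcal/mol of that value eight times out of ten; the lower member stays the lower in 243 of 250 pairs that can be ranked; a difference changes by 0.1 kcal/mol in the median, a reaction energy on its own shifts by 1.8 kcal/mol: at least twice as much; whether the harmonic treatment is right in itself, these counts do not say.

This pair's own difference changes by 0.2 kcal/mol between the two settings, within the rule's 0.2 kcal/mol; in electronic energy as in the zero-point-corrected energy, the lower reaction energy belongs to the bromo member.

How often such an estimate holds was counted on some computed cases of the class; for further cases it may hold less often.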